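`C=C[C:5](O)([C-:1]=[NH2+:8])[C:3](=O)O`

The bond to be made is C3-C1 and the bond to be broken is C3-C5, in this reaction: `C=C[C:5](O)([C-:1]=[NH2+:8])[C:3](=O)O>>C=C/[C:5](O)=[C:1](/[C:3](=O)O)[NH2:8]`. A carbon-carbon bond forms, a carbon-carbon bond breaks, a carbon-carbon single bond becomes a double bond and a carbon-nitrogen double bond becomes a single bond: this pattern the step shares with the other members of its class, steps that start from one molecule, all from a public data set, all recomputed at one level. The sorting looks at the changing bonds and at which of them share an atom, at nothing beyond in the molecule; the members hold up to 9 non-hydrogen atoms.

The reactant is one neutral molecule that carries two opposite formal charges. C5 is a saturated carbon with four different substituents: a vinyl group, a hydroxyl group, the carboxylic acid carbon C3, and C1. C1 bears the formal negative charge and has two neighbours, C5 and N8, with no hydrogen on it. N8 bears the formal positive charge and two hydrogens, and a double bond joins it to C1. C3 is the carbon of a carboxylic acid group, and this group is the fragment that changes its carbon partner: C3-C5 breaks and C3-C1 forms in the same step. At the saddle point C1, C3 and C5 form a three-membered ring, with N8 outside it. C1-N8 drops to a single bond and C5-C1 rises to a double bond. The product carries no formal charge. Its new carbon-carbon double bond has the hydroxyl and vinyl groups on C5 and the amino and carboxylic acid groups on C1, and the vinyl group is drawn cis to the amino group.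

The two barriers are taken from the minimum at the reactant end of the path; one level serves throughout, B3LYP-D3(BJ)/def2-SVP, for geometries and harmonic frequencies too; free energies are for an ideal gas at 1 atm, 298.15 K; in this class one molecule passes through the saddle point. The Gibbs free energy of activation is the electronic barrier plus the changes in zero-point energy and thermal enthalpy, plus the entropy term, which is minus the temperature times the change in entropy. This step has an electronic barrier of 23.7 kcal/mol; in free energy it stands at 22.4 kcal/mol: a correction of -1.3 kcal/mol. -1.3 kcal/mol is the median correction over 114 of the class's steps, and -2.2 kcal/mol to -0.5 kcal/mol holds four in five of them; the step told here lies inside that range. With only the electronic barrier of a further step in hand: take off 1.3 kcal/mol, keep 0.9 kcal/mol as margin; at least four of five counted steps lay inside. Here: 23.7 kcal/mol less 1.3 kcal/mol leaves 22.4 kcal/mol, against 22.4 kcal/mol computed: 0.0 kcal/mol apart, inside the margin.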